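Question: for the reaction `[O:8]=[CH2:5].C[C:6](O)([OH:7])[CH3:1]>>C[C:6](O)=[O:7].[OH:8][CH2:5][CH3:1]`, which bonds change, how high is the barrier, where on the path does the transition state lie, and how do the bond changes run along that path?

The answer begins with the structures as drawn. The first partner, `[O:8]=[CH2:5]`, is a carbonyl compound in which C5 bears two hydrogens and a double bond to O8. The second partner, `C[C:6](O)([OH:7])[CH3:1]`, has a central carbon C6 that carries four groups: the methyl carbon C1, a second methyl group, the hydroxyl oxygen O7 with its hydrogen H7, and a second hydroxyl group. The products are `C[C:6](O)=[O:7]` and `[OH:8][CH2:5][CH3:1]`. Reading reactants against products, C5-C1 forms and O8-H7 forms, while C1-C6 breaks and H7-O7 breaks. C6-O7 rises to a double bond, and C5-O8 drops to a single bond. The atoms C1, C6, O7, H7, O8 and C5 make up the ring of six reacting atoms at the transition state.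

What would one expect from these structures alone? The forecaster reasoned that the methyl shift from carbon to carbon would be the costly part. It reasoned that a methyl group offers no lone pair and no pi system to carry it across in a bridged way. The bond to the old carbon would therefore have to stretch while the bond to the new carbon was only partly made, and the forecaster concluded that the barrier should be very high. The second hydroxyl group and the emerging carbonyl on C6 were thought to help, but the forecaster judged that this would not make up for the cost. For the hydrogen, the forecaster pictured H7 leaning toward O8 while O7 still kept it, so that O8-H7 would change before H7-O7. The forecaster argued that proton motion should be cheap and methyl motion expensive, so that the proton would run partly ahead and the path would show two stages through one transition state. The saddle was expected to sit at a central geometry.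

Now the path itself, from the reactant end. Two conventions are needed: the level is B3LYP-D3(BJ)/def2-SVP in the gas phase and the energies are given in electronic energy, unless something else is named; a barrier is counted from the complex of the two partners, and bond orders are Wiberg bond orders in the IAO basis. At the start of the stretch the things to look at are the gap between the two carbons C5 and C1 and the position of H7 between its two oxygens: 2% into the stretch of the path in which the bonds change, the electronic energy at B3LYP-D3(BJ)/def2-SVP in the gas phase stands at 23.8 kcal/mol above the complex of the two partners; C5-C1 is 2.59 Å long (bond order 0.04), O8-H7 is 1.62 Å long (0.11), C1-C6 is 1.66 Å long (0.92), H7-O7 is 0.98 Å long (0.75).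

Next comes the top of the path. The climb comes out as a 59.9 kcal/mol barrier in electronic energy above the complex of the two partners at B3LYP-D3(BJ)/def2-SVP in the gas phase, and beside it stands a 66.5 kcal/mol barrier in electronic energy above the complex of the two partners at ωB97M-V/def2-TZVP//B3LYP-D3(BJ)/def2-SVP in the gas phase. On the height, the blind forecast of 55.0 kcal/mol for the barrier in electronic energy above the complex of the two partners at B3LYP-D3(BJ)/def2-SVP in the gas phase was 4.9 kcal/mol too low. Where the saddle lies is answered directly: the blind forecast that the transition state would be central holds: judged by how far the bond changes have come, the transition state is central.

Beyond the top, the same four bonds are worth reading again, with attention to which oxygen now keeps H7 and which carbon now keeps the methyl group: 76% into the stretch of the path in which the bonds change, the electronic energy at B3LYP-D3(BJ)/def2-SVP in the gas phase stands at 33.1 kcal/mol above the complex of the two partners; C5-C1 is 1.98 Å long (bond order 0.84), O8-H7 is 0.98 Å long (0.71), C1-C6 is 2.44 Å long (0.06), H7-O7 is 1.51 Å long (0.15).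

Two questions on the course of the bond changes remain. Concerning the two bonds to H7, the blind forecast that O8-H7 would change before H7-O7 along the path stays open: the calculation does not settle it. The forecast that the path would run in two stages does not hold: along the path the bonds change in one stage.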